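`C[C:9](=[CH2:2])[C:1](F)=[CH2:3].COC(=O)[CH:5]=[O:7]`

Draw the two reactions side by side and the diene is the same in both: `[CH2:2]=[C:9](C)[C:1](=[CH2:3])F`, with a methyl group on C9, a fluorine on C1 and plain methylene ends at C2 and C3. The other molecule is a carbonyl compound, with C5 as the carbonyl carbon and O7 as its oxygen. In one member C5 carries a methoxycarbonyl group, `COC(=O)[CH:5]=[O:7]`; in the other it carries a methyl group, `C[CH:5]=[O:7]`. That group is the one change, and it sits directly on an atom that takes on a new bond. C2-C5 forms and C3-O7 forms. In the same step C5-O7 drops to a single bond, C9-C1 rises to a double bond, and C2-C9 and C1-C3 drop to single bonds. The products each hold a ring of six atoms: `COC(=O)[C@@H]1CC(C)=C(F)CO1` and `CC1=C(F)CO[C@H](C)C1`.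

From the structures one would expect the question to come down to how strongly each group activates the carbonyl. The forecaster reasoned that the methyl group would be a weak donor and would leave the carbonyl a poor match for this diene. The methoxycarbonyl group should pull electron density out of the carbonyl and lower its empty orbital at C5 and O7. The forecaster thought that this would make C5 much more electrophilic. From this the forecaster expected the methoxycarbonyl member to have the lower barrier, and it guessed a definite figure for the gap.

Barriers are counted from the separated molecules; unless something else is named they are given in electronic energy, in the gas phase, at ωB97M-V/def2-TZVP//B3LYP-D3(BJ)/def2-SVP. The blind forecast that the methoxycarbonyl member would have the lower barrier holds: the barrier in electronic energy above the separated molecules at ωB97M-V/def2-TZVP//B3LYP-D3(BJ)/def2-SVP in the gas phase for the methoxycarbonyl member, 19.2 kcal/mol, is lower than that for the methyl member, 28.9 kcal/mol. On the size of the gap, the blind forecast of 6.0 kcal/mol for the gap by which the methoxycarbonyl member would lie below the other, both barriers taken in electronic energy above the separated molecules at ωB97M-V/def2-TZVP//B3LYP-D3(BJ)/def2-SVP in the gas phase, came out 3.7 kcal/mol too small. Put as a single figure from the calculation, the barrier in electronic energy above the separated molecules at ωB97M-V/def2-TZVP//B3LYP-D3(BJ)/def2-SVP in the gas phase of the methoxycarbonyl member lies 9.7 kcal/mol below that of the methyl member.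

Now the two transition states. The computed methoxycarbonyl one is endo and s-trans, and the methyl one is endo. The varied group stands on C5, the atom of the new bond to C2. At that bond, C2-C5 at the transition state of the methoxycarbonyl member, 2.03 Å, is longer than that bond at the transition state of the methyl member, 1.99 Å. The other new bond is C3-O7, at the carbonyl oxygen. The optimised structures have C3-O7 at 2.03 Å at the transition state of the methoxycarbonyl member and C3-O7 at 2.06 Å at the transition state of the methyl member.

How far have the two bonds come? By bond order is meant the Wiberg bond order in the IAO basis, at B3LYP-D3(BJ)/def2-SVP. The mean share of their change in bond order that the two forming bonds have made at the transition state of the methyl member, 43%, and that at the transition state of the methoxycarbonyl member, 42%, are about the same. Within the methyl member, at the transition state of the methyl member, C3-O7 is less advanced than C2-C5. On how evenly the bonds change, the synchronicity at the transition state of the methoxycarbonyl member, 0.88, is larger than that at the transition state of the methyl member, 0.82. As for the position along the path, the transition state is central in both members.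

Next, where the step ends: the reaction energy in electronic energy between the separate, relaxed molecules of the two sides at ωB97M-V/def2-TZVP//B3LYP-D3(BJ)/def2-SVP in the gas phase for the methyl member, -26.3 kcal/mol, is higher than that for the methoxycarbonyl member, -31.9 kcal/mol. One further pair of barriers comes from the method behind the geometries: the barrier in electronic energy above the separated molecules at B3LYP-D3(BJ)/def2-SVP in the gas phase for the methyl member, 23.1 kcal/mol, is higher than that for the methoxycarbonyl member, 12.8 kcal/mol.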